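`CC(C)(C)[C:7](=O)[O:3]/[C:1](C)=[N:4]/C`

N4-C7 has to form and O3-C7 has to break. I commit to that. C1-O3 rises to a double bond, and C1-N4 drops to a single bond. Those are the four changes on the way from `C/[N:4]=[C:1](\C)[O:3][C:7](=O)C(C)(C)C` to `CC(=O)N(C)C(=O)C(C)(C)C`.

Now the atoms. The chain reads N4, C1, O3, C7. C1 carries a methyl group and so does N4. C7 carries a tert-butyl group and a carbonyl oxygen. So C7 passes from O3 to N4, and O3 stays on C1 as a carbonyl oxygen. The product has two carbonyl groups on N4.

I have one saddle point for this step, and I pin down where it comes from. The saddle point and the minima on both sides were optimised at B3LYP-D3(BJ)/def2-SVP. Every other level here is a single point on those geometries.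

My questions are plain. How high is the barrier to this transfer of C7? What does going to another level do to that number? How does the product side stand against the reactant side at each level? I fix the convention before I touch an energy. Barriers are counted from the reactant at its lowest located minimum; unless something else is named they are given in electronic energy, in the gas phase, at B3LYP-D3(BJ)/def2-SVP.

Shifts now, one level at a time. I begin with the first single point. In electronic energy in the gas phase, the change from B3LYP-D3(BJ)/def2-SVP to B3LYP/6-31G(d)//B3LYP-D3(BJ)/def2-SVP raises the barrier, counted from the reactant at its lowest located minimum, by 1.9 kcal/mol. I go on to the second single point. In electronic energy in the gas phase, the change from B3LYP-D3(BJ)/def2-SVP to ωB97X-D/6-311+G(d,p)//B3LYP-D3(BJ)/def2-SVP moves the barrier, counted from the reactant at its lowest located minimum, by 0.7 kcal/mol, which counts as about the same.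

Now the barriers themselves, in the same order, with my starting level in front. With the saddle point and the minima on both sides kept as optimised at B3LYP-D3(BJ)/def2-SVP, the barrier in electronic energy above the reactant at its lowest located minimum in the gas phase comes to 18.0 kcal/mol at B3LYP-D3(BJ)/def2-SVP, 19.9 kcal/mol at B3LYP/6-31G(d) and 18.6 kcal/mol at ωB97X-D/6-311+G(d,p).

The last question concerns the two ends of the step, and I keep the same order of levels. The passage of C7 from O3 to N4 carries a reaction energy in electronic energy between the separate, relaxed molecules of the two sides at B3LYP-D3(BJ)/def2-SVP in the gas phase that comes to -11.9 kcal/mol. I write down next a reaction energy in electronic energy between the separate, relaxed molecules of the two sides at B3LYP/6-31G(d)//B3LYP-D3(BJ)/def2-SVP in the gas phase that comes to -8.0 kcal/mol. For the same pair of molecules I close with a reaction energy in electronic energy between the separate, relaxed molecules of the two sides at ωB97X-D/6-311+G(d,p)//B3LYP-D3(BJ)/def2-SVP in the gas phase that comes to -12.1 kcal/mol.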